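How high is the barrier when these two ketenes join, and how far along is each new bond at the transition state?

Let us take this slowly, and begin with what the forecaster could see and what it could not. It had the two structures, the list of bonds that change, the level of theory, the medium and the question. It had no number from the calculation, neither an energy nor a length.

As drawn, from left to right, this step is a [2+2] cycloaddition of two ketenes to a 4-alkylidene beta-lactone (the diketene type).

Partner A is `[CH2:1]=[C:5]=O`, which bears C1 and C5, and partner B is `COC=[C:2]=[O:9]`, which bears C2 and O9.

Read the drawing with me. C1 is the methylene end of partner A, and C5 is its central carbon. C2 is the central carbon of partner B, and O9 is its oxygen. The methoxy group stands on the carbon next to C2. Two bonds form, C1-C2 and C5-O9. C1-C5 drops to a single bond, and C2-O9 drops to a single bond. The drawn product carries a four-membered ring, with a carbonyl group on the ring and an outer double bond leading to the methoxy-bearing carbon.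

From these structures the forecaster reasoned that C1 would bring the nucleophilic character and that C2 would be the electrophilic site. The forecaster expected C1-C2 to be substantially formed at the transition state. It expected C5-O9 to trail and to be still long at that point. The forecaster reasoned that the methoxy group would blunt the electrophilic character of C2. It thought the same group would enrich O9 and help the trailing bond. The forecaster concluded that these two effects would come to a net increase over the bare dimerization. The forecaster judged that the transition state would lie in the middle of the path overall, because one bond should be well on its way and the other should have barely started.

Now to the calculation, and to the height of the climb. Barriers are counted from the separated molecules; unless something else is named they are given in electronic energy, in the gas phase, at B3LYP-D3(BJ)/def2-TZVP//B3LYP-D3(BJ)/def2-SVP. The first figure is a barrier in electronic energy above the separated molecules at B3LYP-D3(BJ)/def2-SVP in the gas phase that comes to 11.5 kcal/mol. The calculation then settles on a barrier in electronic energy above the separated molecules at B3LYP-D3(BJ)/def2-TZVP//B3LYP-D3(BJ)/def2-SVP in the gas phase that comes to 13.9 kcal/mol. The blind forecast of 27.0 kcal/mol for the barrier in electronic energy above the separated molecules at B3LYP-D3(BJ)/def2-TZVP//B3LYP-D3(BJ)/def2-SVP in the gas phase was 13.1 kcal/mol too high.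

What does each molecule pay on the way up? The electronic distortion energy of partner A at B3LYP-D3(BJ)/def2-SVP in the gas phase, 12.3 kcal/mol, is smaller than that of partner B, 30.1 kcal/mol. Set against that cost is an electronic interaction energy of -31.0 kcal/mol between the two distorted partners at the transition state at B3LYP-D3(BJ)/def2-SVP in the gas phase. Turning to the frontier orbitals, the gap from the HOMO of partner A to the LUMO of partner B at B3LYP-D3(BJ)/def2-SVP, 5.1 eV, and the gap from the HOMO of partner B to the LUMO of partner A at B3LYP-D3(BJ)/def2-SVP, 5.1 eV, are about the same. The step as a whole comes out at a reaction energy in electronic energy between the separate, relaxed molecules of the two sides at B3LYP-D3(BJ)/def2-TZVP//B3LYP-D3(BJ)/def2-SVP in the gas phase that comes to -30.4 kcal/mol.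

Next, look at the geometry of the saddle point. The optimised structure has a C1-C2 distance of 1.60 Å at the transition state. The forecast of 2.05 Å for C1-C2 was 0.45 Å too long. The other new bond appears as a C5-O9 distance of 2.43 Å. The forecast of 2.45 Å for C5-O9 was 0.02 Å too long, which counts as a hit. For scale, the closed ring has a C1-C2 distance of 1.50 Å at the product end of the path and a C5-O9 distance of 1.39 Å.

Distances are one measure, and bonding is another, so let us turn to that. The charges are IAO charges and the bond orders are of Wiberg's kind, in the IAO basis, at B3LYP-D3(BJ)/def2-SVP. The two new bonds stand at C1-C2 with a bond order of 0.77 at the transition state and C5-O9 with a bond order of 0.16. The other two bonds on the list stand at C1-C5 with a bond order of 1.17 and C2-O9 with a bond order of 1.42. On the way to the ring, C1-C2 has covered 76% of the way to its product bond order, and C5-O9 has covered 16% of the way to its product bond order. The two forming bonds have made 46% of their change in bond order on average. C1-C2 is further along than C5-O9 at the transition state. Along the path the bonds change in one stage.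

On the overall position of the saddle point, the blind forecast that the transition state would be central holds: the saddle point is central. On the same geometries the more reliable ωB97M-V/def2-TZVP gives this step a reaction energy of -36.1 kcal/mol.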